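Question: for the fragmentation `C=[C:2]=[C:5](C)[CH2:9][CH:6](O)[OH:3]>>O[CH:6]=[O:3].C=[CH:2][C:5](C)=[CH2:9]`, how high is the barrier at each level of theory applied to it?

Answer. Begin with the bonds. C2-H3 forms. O3-H3 breaks, and C6-C9 breaks as well. Around these, C6-O3 rises to a double bond, C5-C9 rises to a double bond, and C2-C5 drops to a single bond. The reactant `C=[C:2]=[C:5](C)[CH2:9][CH:6](O)[OH:3]` carries an allene unit whose central carbon is C2, and C5, the inner end of that unit, bears a methyl group and the methylene carbon C9. C9 is joined to C6, which holds two hydroxyl groups, one of them O3 with its hydrogen H3. Hydrogen H3 passes from O3 to C2 while the chain is cut between C6 and C9, so two molecules come out: `[O:3]=[CH:6]O`, built from C6 and its two oxygen atoms, and the diene `C=[CH:2][C:5](=[CH2:9])C`, in which C2 now carries the former H3 and C9 has become a terminal methylene end. At the saddle point the reacting atoms C2, C5, C9, C6, O3 and H3 form a ring of six atoms.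

The saddle point and the minima on both sides of it were optimised at B3LYP-D3(BJ)/def2-SVP, and every further level is a single point on those structures. Two things are open. How high is the barrier at the geometry's own level? What does each of the other two levels make of it?

On the convention, energies are given in electronic energy at B3LYP-D3(BJ)/def2-SVP in the gas phase, unless something else is named, and a barrier is counted from the minimum at the reactant end of the path. For the transfer of H3 and the cleavage in the same step, the optimisation level yields a barrier in electronic energy above the minimum at the reactant end of the path at B3LYP-D3(BJ)/def2-SVP in the gas phase that comes to 31.1 kcal/mol. Next in line stands a barrier in electronic energy above the minimum at the reactant end of the path at M06-2X/def2-TZVP//B3LYP-D3(BJ)/def2-SVP in the gas phase that comes to 39.5 kcal/mol. The third level supplies a barrier in electronic energy above the minimum at the reactant end of the path at ωB97M-V/def2-TZVP//B3LYP-D3(BJ)/def2-SVP in the gas phase that comes to 38.3 kcal/mol.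

The reaction energies are taken in the same sequence of levels. The calculation finds a reaction energy of -19.9 kcal/mol in electronic energy between the minima at the two ends of the path at B3LYP-D3(BJ)/def2-SVP in the gas phase. Then comes a reaction energy of -14.1 kcal/mol in electronic energy between the minima at the two ends of the path at M06-2X/def2-TZVP//B3LYP-D3(BJ)/def2-SVP in the gas phase. The remaining value is a reaction energy of -16.0 kcal/mol in electronic energy between the minima at the two ends of the path at ωB97M-V/def2-TZVP//B3LYP-D3(BJ)/def2-SVP in the gas phase.

Now the shifts against the geometry's own level. For this saddle point, going from B3LYP-D3(BJ)/def2-SVP to M06-2X/def2-TZVP//B3LYP-D3(BJ)/def2-SVP, in electronic energy in the gas phase, raises the barrier, counted from the minimum at the reactant end of the path, by 8.4 kcal/mol. Likewise, going from B3LYP-D3(BJ)/def2-SVP to ωB97M-V/def2-TZVP//B3LYP-D3(BJ)/def2-SVP, in electronic energy in the gas phase, raises the barrier, counted from the minimum at the reactant end of the path, by 7.2 kcal/mol.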